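Notes for later, groups read straight off the drawing: one end of the reactant is a thiocarbonyl carbon, the other a carbon with a para-fluorophenyl group on it: `CS[C:8](=[S:3])[O:9][CH2:1][C@@H:4](C)c1ccc(F)cc1>>CS[C:8]([SH:3])=[O:9].C[C:4](c1ccc(F)cc1)=[CH2:1]`. The step drawn here, read from left to right, is a Chugaev elimination.

Reactant side, one molecule. C8 has three partners: a methylsulfanyl group, S3 through a double bond, and O9 through a single bond. O9 bridges C8 and C1, and C1 is a methylene carbon. Next to it sits C4, which carries a methyl group, the para-fluorophenyl group and H4. C4 is a stereocentre as drawn.

Product side, two molecules. One is small and built around C8: it has the methylsulfanyl group, O9 as a carbonyl oxygen, and S3 as a thiol sulfur carrying the former H4. The other is an alkene with C1 as its methylene end, and C4 at the other alkene carbon with the methyl and para-fluorophenyl groups. C4 is no longer a stereocentre there.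

Now the bonds. H4-S3 is the new bond. H4-C4 breaks, and H4 passes from C4 to S3. C1-O9 breaks as well, and that cut is what separates the two product molecules. C4-C1 rises to a double bond. O9-C8 also rises to a double bond, while C8-S3 drops to a single bond. Traced through these changes, H4, S3, C8, O9, C1 and C4 make a ring of six atoms.

The geometries come from B3LYP-D3(BJ)/def2-SVP and stay the same at both levels; electronic energies in the gas phase are used throughout; a reaction energy is the difference between the separate, relaxed molecules of the two sides. At B3LYP/def2-SVP this step's reaction energy is 3.4 kcal/mol; at B3LYP-D3(BJ)/def2-SVP it is 12.8 kcal/mol, a shift of +9.4 kcal/mol. In this class, with 148 steps counted, the same change of level shifts the reaction energy by +7.6 kcal/mol in the median, by +5.4 kcal/mol to +10.0 kcal/mol in eight of ten; among those counted, this step lies inside that span. Given a further step of the class, its reaction energy at B3LYP/def2-SVP plus 7.6 kcal/mol stands for the one at B3LYP-D3(BJ)/def2-SVP, allowing 2.4 kcal/mol, that span's farthest reach from its median; such a margin covers the move from one level to the other and says nothing of the error left at the second. Applied to this step, the rule turns 3.4 kcal/mol into 11.0 kcal/mol (plus 7.6 kcal/mol); the calculation at B3LYP-D3(BJ)/def2-SVP has 12.8 kcal/mol, a gap of 1.8 kcal/mol, inside the margin.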